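`N#Cc1ccc([C@@H:4]([CH:6]=[CH2:7])[O:9][C:3](C(Cl)(Cl)Cl)=[NH:8])cc1`

Consider first what sits on and beside the reacting atoms. C4 carries a benzene ring with a cyano group para to it, the oxygen O9, one hydrogen and the vinyl unit of C6 and C7, which ends in the methylene carbon C7. C3 carries the trichloromethyl group and is bonded to O9 and, by a double bond, to N8, which bears one hydrogen. The reaction as drawn is `N#Cc1ccc([C@@H:4]([CH:6]=[CH2:7])[O:9][C:3](C(Cl)(Cl)Cl)=[NH:8])cc1>>N#Cc1ccc(/[CH:4]=[CH:6]/[CH2:7][NH:8][C:3](C(Cl)(Cl)Cl)=[O:9])cc1`. The step drawn here, read from left to right, is a [3,3]-sigmatropic rearrangement of an allylic imidate to an amide (the Overman type). N8-C7 forms and O9-C4 breaks. C3-O9 rises to a double bond, N8-C3 drops to a single bond, C4-C6 rises to a double bond and C6-C7 drops to a single bond. At the saddle point the reacting atoms form a ring of six atoms, and that ring is a chair.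

A blind forecast was made from the structures alone. The forecaster reasoned that trading the imidate carbon-nitrogen double bond for an amide carbon-oxygen double bond would be strongly favourable. It reasoned that the new double bond would also gain from conjugation with the aryl ring. Both effects were expected to push the reaction energy well downhill. For the barrier, the forecaster pictured partial positive charge building on C4 as the bond to oxygen lengthened. It reasoned that the aryl group should delocalize that charge and that the cyano group should partly offset the benefit. The trichloromethyl group was thought to weaken the nitrogen as a nucleophile and to improve the oxygen as a leaving group.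

Unless something else is named, an energy here is an electronic energy at ωB97M-V/def2-TZVP on geometries from B3LYP-D3(BJ)/def2-SVP in the gas phase, and a barrier is counted from the reactant at its lowest located minimum. The calculation finds a 33.4 kcal/mol barrier in electronic energy above the reactant at its lowest located minimum at ωB97M-V/def2-TZVP//B3LYP-D3(BJ)/def2-SVP in the gas phase. The blind forecast of 26.0 kcal/mol for the barrier in electronic energy above the reactant at its lowest located minimum at ωB97M-V/def2-TZVP//B3LYP-D3(BJ)/def2-SVP in the gas phase lies 7.4 kcal/mol under the calculated value.

The next rung is a 32.3 kcal/mol barrier in electronic energy with zero-point energy above the reactant at its lowest located minimum at ωB97M-V/def2-TZVP//B3LYP-D3(BJ)/def2-SVP in the gas phase. Enthalpy brings a 31.9 kcal/mol barrier in enthalpy above the reactant at its lowest located minimum at ωB97M-V/def2-TZVP//B3LYP-D3(BJ)/def2-SVP in the gas phase. Free energy stands at a 33.5 kcal/mol barrier in free energy (harmonic, 1 atm) above the reactant at its lowest located minimum at ωB97M-V/def2-TZVP//B3LYP-D3(BJ)/def2-SVP in the gas phase. Going from electronic energy to free energy (harmonic, 1 atm) at B3LYP-D3(BJ)/def2-SVP in the gas phase moves the barrier, counted from the reactant at its lowest located minimum, by 0.1 kcal/mol, which counts as about the same.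

The treatment of low modes after Grimme gives each vibration an entropy between that of a harmonic oscillator and that of a free rotor, closer to the rotor the softer the vibration, while zero-point energy and enthalpy stay harmonic. With that treatment the saddle point sits at a 32.9 kcal/mol barrier in free energy (low modes after Grimme, 1 atm) above the reactant at its lowest located minimum at ωB97M-V/def2-TZVP//B3LYP-D3(BJ)/def2-SVP in the gas phase. The standard state is the last item on the list. There the two treatments give a 33.5 kcal/mol barrier in free energy (harmonic, 1 M) above the reactant at its lowest located minimum at ωB97M-V/def2-TZVP//B3LYP-D3(BJ)/def2-SVP in the gas phase and a 32.9 kcal/mol barrier in free energy (low modes after Grimme, 1 M) above the reactant at its lowest located minimum at ωB97M-V/def2-TZVP//B3LYP-D3(BJ)/def2-SVP in the gas phase.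

The path ends with a -19.5 kcal/mol reaction energy in electronic energy between the minima at the two ends of the path at ωB97M-V/def2-TZVP//B3LYP-D3(BJ)/def2-SVP in the gas phase. The same path has a -24.1 kcal/mol reaction energy in electronic energy between the minima at the two ends of the path at B3LYP-D3(BJ)/def2-SVP in the gas phase. The two sides also show a -19.4 kcal/mol reaction energy in electronic energy between the separate, relaxed molecules of the two sides at ωB97M-V/def2-TZVP//B3LYP-D3(BJ)/def2-SVP in the gas phase. The blind forecast of -17.0 kcal/mol for the reaction energy in electronic energy between the separate, relaxed molecules of the two sides at ωB97M-V/def2-TZVP//B3LYP-D3(BJ)/def2-SVP in the gas phase lies 2.4 kcal/mol over the calculated value.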